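Notes to self on one swap. Acetyl member as drawn: `CC(=O)/[CH:6]=[CH:7]/[CH:8]=[CH2:9].COC(=O)OC[CH:5]=[O:2]>>COC(=O)OC[C@H:5]1[CH2:9][CH:8]=[CH:7][C@@H:6](C(C)=O)[O:2]1`. Methylthio member as drawn: `CS/[CH:6]=[CH:7]/[CH:8]=[CH2:9].COC(=O)OC[CH:5]=[O:2]>>COC(=O)OC[C@H:5]1[CH2:9][CH:8]=[CH:7][C@@H:6](SC)[O:2]1`. The partner in both is the same aldehyde, `COC(=O)OC[CH:5]=[O:2]`, which brings C5 and O2 and a side chain ending in a methyl carbonate. The dienes are `[CH2:9]=[CH:8]/[CH:7]=[CH:6]/C(C)=O` and `[CH2:9]=[CH:8]/[CH:7]=[CH:6]/SC`, with the four diene carbons running C6, C7, C8, C9. C9 is a bare methylene end. C6 holds the group that varies, bound through the acetyl carbonyl carbon in one member and through sulfur in the other. That puts the change directly on an atom that gains a bond. C9-C5 forms and C6-O2 forms, closing a ring of six atoms. C5-O2 drops to a single bond, C9-C8 and C7-C6 drop to single bonds, and C8-C7 rises to a double bond. In the product, C6 carries both O2 and the varied group.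

The forecaster reasoned that the aldehyde would be the electron-poor partner. It reasoned that the diene should then push density toward C9, where C5 would attack. The forecaster expected sulfur to do that through its lone pair on C6. The forecaster thought the acetyl group would drain density from the diene. It judged that an acceptor on the diene would make a mismatched pairing with the aldehyde. The forecaster concluded that the methylthio member would have the lower barrier and named a figure for the gap.

Unless the sentence names something else, read every energy as electronic energy at ωB97M-V/def2-TZVP on geometries from B3LYP-D3(BJ)/def2-SVP in the gas phase and every barrier as measured from the separated molecules. The ranking of the pair: the blind forecast that the methylthio member would have the lower barrier holds: the barrier in electronic energy above the separated molecules at ωB97M-V/def2-TZVP//B3LYP-D3(BJ)/def2-SVP in the gas phase for the acetyl member, 22.7 kcal/mol, is higher than that for the methylthio member, 18.8 kcal/mol. The blind forecast of 7.0 kcal/mol for the gap by which the methylthio member would lie below the other, both barriers taken in electronic energy above the separated molecules at ωB97M-V/def2-TZVP//B3LYP-D3(BJ)/def2-SVP in the gas phase, came out 3.1 kcal/mol too large. Put as one step from member to member, the calculation has it that the barrier in electronic energy above the separated molecules at ωB97M-V/def2-TZVP//B3LYP-D3(BJ)/def2-SVP in the gas phase of the acetyl member lies 3.9 kcal/mol above that of the methylthio member.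

Now the transition states. By bond order is meant the Wiberg bond order in the IAO basis, by charge the IAO charge, at B3LYP-D3(BJ)/def2-SVP. The group sits on C6. The bond to ask about is C6-O2, set beside C9-C5. C9-C5 is further along than C6-O2 at the transition state of the methylthio member, and C9-C5 is further along than C6-O2 at the transition state of the acetyl member. How evenly do the two forming bonds change? Here the synchronicity at the transition state of the acetyl member, 0.72, is larger than that at the transition state of the methylthio member, 0.59. And the atoms that take the new bonds? At C6, where the group sits, the charge on C6 at the transition state of the methylthio member, -0.15 e, is more negative than that at the transition state of the acetyl member, -0.06 e. At O2, its partner, the charge on O2 at the transition state of the methylthio member, -0.51 e, is more negative than that at the transition state of the acetyl member, -0.48 e. At the methylene end, the charge on C9 at the transition state of the acetyl member, -0.27 e, is more positive than that at the transition state of the methylthio member, -0.30 e. The two members are about the same in the mean share of their change in bond order that the two forming bonds have made and the charge on C5, all at the transition state.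

Where does the step end? For the two products, the reaction energy in electronic energy between the separate, relaxed molecules of the two sides at ωB97M-V/def2-TZVP//B3LYP-D3(BJ)/def2-SVP in the gas phase for the methylthio member, -29.9 kcal/mol, is lower than that for the acetyl member, -28.1 kcal/mol. Last, for the method used on the geometries, the barrier in electronic energy above the separated molecules at B3LYP-D3(BJ)/def2-SVP in the gas phase for the methylthio member, 10.9 kcal/mol, is lower than that for the acetyl member, 14.9 kcal/mol.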